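How far along its path does the saddle point of this step lie, and does that go with the reaction energy?

Let us begin at the reactant end of the path, where every bond still stands as drawn on the left of this reaction: `Cc1ccc(/[CH:3]=[CH:1]/[CH2:7][B:4]2OCCO2)cc1>>Cc1ccc([C@H:3]([CH:1]=[CH2:7])[B:4]2OCCO2)cc1`. The step drawn here, read from left to right, is a 1,3-borotropic shift of an allylboron compound.

Take the reactant, `Cc1ccc(/[CH:3]=[CH:1]/[CH2:7][B:4]2OCCO2)cc1`, atom by atom. Three carbon atoms of its chain take part: C3, C1 and C7. C3 carries one hydrogen and the para-tolyl group, a benzene ring with a methyl group opposite the point of attachment. C3 is joined by a double bond to C1, which carries one hydrogen besides its two carbon neighbours. C1 is joined by a single bond to C7, a methylene carbon, and C7 is bonded to the boron atom B4. Besides that carbon, B4 bears two oxygen atoms. The ring on boron has five members: the boron, two oxygen atoms and two methylene carbons. No bond of that ring stands among those that change, and the para-tolyl group stays on C3 throughout.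

Now read across the arrow. One bond forms, B4-C3, and one bond breaks, B4-C7. Boron leaves C7 for C3, the other end of the three-carbon unit, and keeps its two oxygen atoms. C7-C1 rises to a double bond, and C1-C3 drops to a single bond. No hydrogen changes place: C3 and C1 keep one each, and C7 keeps two.

The product is `[CH2:7]=[CH:1][C@H:3]([B:4]1OCCO1)c1ccc(C)cc1`. Its C3 carries four different groups: a hydrogen, the para-tolyl group, the boron with its ring, and the vinyl group made of C1 and C7. C3 is therefore a stereocentre, drawn here in one configuration. C7 is a terminal methylene carbon, double-bonded to C1, with no bond to boron.

Energies are electronic, at B3LYP-D3(BJ)/def2-SVP in the gas phase, counted from the minimum at the reactant end of the path; how far a bond has come means the share made of its change in Wiberg bond order between the path's two ends. The step has a barrier of 42.1 kcal/mol and a reaction energy of +6.1 kcal/mol. The saddle point has B4-C3 at 1.83 Å (bond order 0.50) and B4-C7 at 1.92 Å (bond order 0.44). The 52 steps of its class, computed alike, have a median of 54% for how far the two forming and breaking bonds have come at the saddle point, and eight of ten lie between 51% and 58%; here it is 54% on the mean: this step lies inside that span. These steps split at their median reaction energy, +5.4 kcal/mol: the less uphill half has its saddle points at a median of 53%, the other half at 54%: within a point of each other: in this class the two halves do not part; this step is of the more uphill half. From class to class: of the 116 classes computed alike, the third whose median reaction energies are the most downhill (-107.7 kcal/mol to -31.9 kcal/mol) has its classes' saddle points at a median of 27%, the middle third 40%, the third at the uphill end (-6.0 kcal/mol to +37.8 kcal/mol) 51%; this step's class, at +5.4 kcal/mol, is of the last third; for related steps textbooks know this direction, the more downhill the earlier the saddle point, as the Hammond postulate. On a next step of this step's class allow for 4 points to either side of the class's median: eight of ten or more of its steps lie within that.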